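Which bonds change when this chlorinated ring ketone gives off carbon monoxide, and what stands on the product side?

Start with the groups around the reacting atoms in the drawing: `CCC(=O)[C:3]1=[C:7](Cl)[CH2:2][C:4](=[O:1])[CH2:5]1>>CCC(=O)[C:3]([C:7](Cl)=[CH2:2])=[CH2:5].[C-:4]#[O+:1]`. The carbonyl carbon C4, double-bonded to O1, has a methylene carbon on each side, C2 and C5. C2 is joined to C7, which bears the chlorine. C5 is joined to C3, which bears a propanoyl group through that group's own carbonyl carbon. C3 and C7 share the ring's double bond, and neither carries a hydrogen. The five carbons C2, C3, C4, C5 and C7 make up a five-membered ring.

The step drawn here, read from left to right, is a cheletropic loss of carbon monoxide from a cyclic ketone to a diene.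

The left side holds this one ring molecule, and the right side holds two molecules. C2-C4 and C5-C4 break. C4 departs with O1 as carbon monoxide, drawn with a triple bond between those two atoms, a negative formal charge on C4 and a positive one on O1. The other product is an open-chain diene. In it, C2-C7 rises to a double bond, C3-C5 rises to a double bond, and C7-C3 drops to a single bond. No pair of atoms that stands apart on the left is bonded on the right.

By reaction energy is meant the difference between the separate, relaxed molecules of the two sides; the energies are electronic, in the gas phase; one set of geometries, optimised at B3LYP-D3(BJ)/def2-SVP, serves both levels.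

From B3LYP-D3(BJ)/def2-SVP to B3LYP-D3(BJ)/def2-TZVP this step's reaction energy goes from 34.2 kcal/mol to 27.7 kcal/mol, a shift of -6.5 kcal/mol.

Among the 454 steps counted for this class, shifts run from -6.9 kcal/mol to -5.6 kcal/mol in eight cases of ten, with a median of -6.3 kcal/mol; among those counted, this step lies inside that span.

With a further step of this class in hand, its reaction energy at B3LYP-D3(BJ)/def2-SVP less 6.3 kcal/mol stands for the one at B3LYP-D3(BJ)/def2-TZVP, give or take 0.7 kcal/mol, as far as that span reaches from the median; it is the shift's spread that the margin measures: how near either level comes to the true value is another matter.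

This step by the rule: 34.2 kcal/mol less 6.3 kcal/mol comes to 27.9 kcal/mol, against 27.7 kcal/mol at B3LYP-D3(BJ)/def2-TZVP; the two values lie 0.2 kcal/mol apart, inside the margin.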